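This case starts at the reactant end of the path, where the two partners are drawn as separate molecules: `c1ccc([N-:9][N+:2]#[CH:5])cc1.C[C:1](C)=[CH2:6]>>C[C:1]1(C)[CH:5]=[N:2][N:9](c2ccccc2)[CH2:6]1`. One molecule is a chain of three atoms, C5, N2 and N9. C5 carries one hydrogen, N9 carries a phenyl ring, and C5 and N2 are drawn with a triple bond between them. N2 bears the formal positive charge and N9 the formal negative charge. The other molecule is an alkene: C1 bears two methyl groups, C6 is a methylene end, and the two share a double bond. The step drawn here, read from left to right, is a 1,3-dipolar cycloaddition of a nitrile imine to an alkene.

A comparison of the two sides of the drawing names the changes. Two bonds form, C5-C1 and N9-C6, and a ring of five atoms closes, with three atoms from the chain and two from the alkene. C1-C6 drops to a single bond. C5-N2 is drawn as a double bond on the right, and the ring as drawn carries no formal charges. The hydrogen stays on C5, the phenyl ring on N9 and the two methyl groups on C1.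

The drawing alone leaves open how high the path climbs and where along it the transition state stands. Here the level is B3LYP-D3(BJ)/def2-SVP in the gas phase, energies are told in electronic energy and a barrier is measured from the complex of the two partners, save where something else is named. By bond order is meant the Wiberg bond order in the IAO basis, by charge the IAO charge.

The atoms to watch along the path are C5 and C1, and N9 and C6. Once 25% of the stretch of the path in which the bonds change lies behind, the electronic energy at B3LYP-D3(BJ)/def2-SVP in the gas phase has come to 12.0 kcal/mol above the complex of the two partners; C5-C1 measures 2.34 Å (bond order 0.21), N9-C6 measures 2.48 Å (0.17).

Where does the transition state lie? The transition state lies at 28% of the stretch of the path in which the bonds change. How high does it stand? The calculation gives a 12.1 kcal/mol barrier at B3LYP-D3(BJ)/def2-SVP in the gas phase, in electronic energy, above the complex of the two partners, and beside it stands a 14.6 kcal/mol barrier at ωB97M-V/def2-TZVP//B3LYP-D3(BJ)/def2-SVP in the gas phase, in electronic energy, above the complex of the two partners. Is this transition state early or late? Early or late is judged here by the bond orders: on average the two forming bonds have come 23% of their way at the transition state (early under 40%, late over 60%), which makes it early; the place on the way, in per cent of the stretch, is a second measure. The path has a single stage.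

Past the transition state, C5, C1, N9 and C6 remain the atoms to read. Once 98% of the stretch of the path in which the bonds change lies behind, the electronic energy at B3LYP-D3(BJ)/def2-SVP in the gas phase has come to 37.5 kcal/mol below the complex of the two partners; C5-C1 measures 1.53 Å (bond order 0.96), N9-C6 measures 1.69 Å (0.88). At 98% of that stretch the path is not yet at its end: the energy there lies 19.0 kcal/mol above the minimum at the product end of the path. The calculation assigns the step a reaction energy of -56.5 kcal/mol at B3LYP-D3(BJ)/def2-SVP in the gas phase, in electronic energy, between the minima at the two ends of the path.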